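`[H]/N=[C:9](\N)[N:2](N)[C:5](=C)[N:3](C)N`

On seeing the structures, the forecaster pictured one event in which C9 changes partners inside a ring of four atoms. What do the structures themselves say? The reactant is `[H]/N=[C:9](\N)[N:2](N)[C:5](=C)[N:3](C)N`, and the products are `[H]/N=[C:9](\N)[N:3](C)N` and `C=[C:5]=[N:2]N`. Between these pictures N3-C9 forms, N2-C9 breaks and N3-C5 breaks. The four atoms N2, C9, N3 and C5 make up the ring of the transition state.

What would have to be known to guess the barrier? The forecaster reasoned that two bonds break while only one forms. It reasoned that a four-centre arrangement should be costly, so that the barrier should be high. The forecaster thought that the amino and methyl groups on the reacting nitrogens and the nitrogens on C9 would soften that cost. And the lengths? The forecaster expected N3-C5 to be substantially stretched, since it thought that this cleavage must be advanced before C5 can become linear. The new bond N3-C9 was expected to be intermediate between a contact and a full bond. The forecaster reasoned that breaking and forming would progress side by side, so that the transition state should be central.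

What does the geometry at the saddle point look like? The calculation gives lengths of 1.58 Å for N3-C9 and 2.15 Å for N2-C9 and 1.53 Å for N3-C5 at the transition state. On the two bonds that break: N3-C5 at the transition state, 1.53 Å, is shorter than N2-C9, 2.15 Å.

Lengths alone do not say how much of a bond is there, and a definition is needed: by bond order is meant the Wiberg bond order in the IAO basis, by charge the IAO charge, at B3LYP-D3(BJ)/def2-SVP on the data set's geometries. With that in hand, the calculation gives an N3-C9 bond order of 0.77 at the transition state and an N2-C9 bond order of 0.28. For the other breaking bond it gives an N3-C5 bond order of 0.82, and for the bond between the atoms of the departing fragment an N2-C5 bond order of 1.20. How far has each bond come? On the bonds at C9: N3-C9 has made 68% of its change in bond order, and N2-C9 has made 74% of its change in bond order. On the remaining one: N3-C5 has made 23% of its change in bond order. Set against each of the others: at the transition state, N3-C5 is less advanced than N3-C9, and at the transition state, N3-C5 is less advanced than N2-C9. So N3-C5 lags further behind than the forecaster expected in guessing that breaking and forming would progress side by side. As a single figure for the three: on average the three forming and breaking bonds stand at 55% of their change in bond order at the transition state. The calculation also gives a synchronicity of 0.71 at the transition state.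

Where does the charge sit in the ring? The calculation finds a charge of -0.45 e on N2 at the transition state and a charge of 0.33 e on C9.

Now the energies, and what has to be known is what kind they are. The convention: what follows is electronic energy at B3LYP-D3/TZVP in the gas phase wherever nothing else is named, with each barrier counted from the reactant as the data set optimised it on its own. The RGD1 data set gives the energies, at B3LYP-D3/TZVP; ours, on the set's geometries, are the bond orders and charges, at B3LYP-D3(BJ)/def2-SVP; the set assigned the saddle point to this reaction with a trained classifier, and it reports no path followed from it at a DFT level. How high is the climb? The calculation gives a 54.2 kcal/mol barrier in electronic energy at B3LYP-D3/TZVP in the gas phase (above the reactant as the data set optimised it on its own). What do the two sides differ by? The calculation gives a reaction energy in electronic energy at B3LYP-D3/TZVP in the gas phase (between the molecules of the two sides, each as the data set optimised it on its own) that comes to 20.6 kcal/mol. For the way back it gives a 33.6 kcal/mol reverse barrier in electronic energy at B3LYP-D3/TZVP in the gas phase (above the separate products, each as the data set optimised it on its own).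

That leaves the comparison, item by item. On the barrier: the blind forecast of 40.0 kcal/mol for the barrier in electronic energy at B3LYP-D3/TZVP in the gas phase (above the reactant as the data set optimised it on its own) lies 14.2 kcal/mol under the calculated value. On the forming bond: the blind forecast of 2.00 Å for N3-C9 at the transition state is 0.42 Å longer than the calculated value. On the bond between N3 and C5: the forecast of 1.80 Å for N3-C5 is 0.27 Å longer than the calculated value. On the position of the saddle point: the blind forecast that the transition state would be central holds: this is a central transition state.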